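The reaction drawn as `C[BH-:4](C)[O+:9]=[CH:8]Cc1ccc(F)cc1>>C[B:4](C)[O:9][CH2:8]Cc1ccc(F)cc1` needs a bond made between H4 and C8 and a bond broken between B4 and H4. The step drawn here, read from left to right, is a hydride shift from boron to carbon in the Lewis adduct of a borane and a carbonyl compound.

The reactant side is one molecule: an aldehyde with a para-fluorobenzyl group on its carbonyl carbon C8, bonded through its oxygen O9 to the boron B4 of dimethylborane. B4 bears H4 and two methyl groups and carries a formal negative charge, while O9 carries a formal positive charge and is joined to C8 by a double bond. H4 is the one hydrogen on boron, and C8 bears one hydrogen of its own as drawn. The product side is also one molecule, an alkoxy dimethylborane, in which O9 links B4 to a para-fluorophenethyl chain. The former H4 stands on C8 there, and C8 is a methylene carbon with four single bonds. With B4-H4 gone, the boron of the product carries no hydrogen and bears no formal charge. O9 bears no formal charge either, and C8-O9 drops to a single bond.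

In this class one molecule becomes another; energies, geometries and harmonic frequencies alike come from B3LYP-D3(BJ)/def2-SVP, gas phase; a reaction energy here is the product side's energy less the reactant side's, taken between the reactant and the product, each at its lowest located minimum. This step's reaction energy is -48.2 kcal/mol in electronic energy and -45.6 kcal/mol with zero-point energy: a correction of +2.6 kcal/mol. Zero-point energy is what vibrations hold even at absolute zero; as many molecules leave as entered, and what changes is how stiff the vibrations are. Leaving the class aside and counting all 14,077 computed steps in which one molecule becomes another, none larger than 26 non-hydrogen atoms, the corrections have their median at 0.0 kcal/mol; -0.9 kcal/mol to +1.8 kcal/mol holds four in five; where no class is known, nothing is added to the electronic reaction energy; keep a margin of 1.8 kcal/mol. The 253 steps counted for this class have their median correction at +2.6 kcal/mol, and four in five of the corrections lie between +2.1 kcal/mol and +2.8 kcal/mol; this step lies inside that range. For a further step of the class: add 2.6 kcal/mol to its electronic reaction energy to obtain the one with zero-point energy; margin 0.5 kcal/mol, that range's farthest reach from its median; it is the correction's spread that the margin measures: how accurate the reaction energy is at this level is another matter. This step by the coarser rule: -48.2 kcal/mol unchanged, against -45.6 kcal/mol from the calculation, a gap of 2.6 kcal/mol, outside that rule's margin of 1.8 kcal/mol. With the class's median, -48.2 kcal/mol plus 2.6 kcal/mol, the estimate for this step, -45.6 kcal/mol, meets the computed value to the tenth; the nearer estimate is the class's.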